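`C=C[C:7]#[N+:9][O-:4].COC(=O)[C:3]#[C:6]C(F)(F)F`

Take the ring of five reacting atoms at the saddle point, C7, N9, O4, C3 and C6, and find those atoms in the reaction as drawn: `C=C[C:7]#[N+:9][O-:4].COC(=O)[C:3]#[C:6]C(F)(F)F>>C=C[c:7]1[n:9][o:4][c:3](C(=O)OC)[c:6]1C(F)(F)F`. The step drawn here, read from left to right, is a 1,3-dipolar cycloaddition of a nitrile oxide to an alkyne.

What is the nitrile oxide, atom by atom? A vinyl group stands on C7, C7 is joined to N9 by a triple bond, and N9 is joined to O4 by a single bond. The formal charges lie at the end of that chain: a positive charge on N9, a negative charge on O4. C7 and O4 are the two ends of the chain that take part in the ring.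

And the alkyne? Its reacting atoms are the two carbons of the triple bond C6-C3. C3 bears the methyl ester group, and C6 bears the trifluoromethyl group. The two alkyne carbons carry different groups, and you need the labels to see which carbon bonds to which end of the nitrile oxide.

Which new bonds appear? There are two. C7-C6 forms between the vinyl-bearing carbon and the carbon with the trifluoromethyl group. O4-C3 forms between the oxygen and the carbon with the ester group.

What becomes of the bonds already drawn? C7-N9 and C6-C3, both triple bonds in the reactants, are ring bonds in the product, and N9-O4 is a ring bond there as well. What is new in the product is the isoxazole ring, closed by C7-C6 and O4-C3, and it carries no formal charges. C7, C3 and C6 keep the vinyl, ester and trifluoromethyl groups.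

Counted from the separated molecules; in this class two molecules meet at the saddle point; all at B3LYP-D3(BJ)/def2-SVP in the gas phase, the geometries and harmonic frequencies too. The energy that vibrations keep at absolute zero, the zero-point energy, differs between starting point and saddle point: that difference is added. A correction of +0.6 kcal/mol leads from 5.9 kcal/mol in electronic energy to 6.5 kcal/mol with zero-point energy. In the 118 reactions counted for this class the median correction is +0.6 kcal/mol, four in five from +0.3 kcal/mol to +1.0 kcal/mol. What to try on a further reaction of the class: add 0.6 kcal/mol, allow a margin of 0.4 kcal/mol; at least four cases in five stayed inside that. 5.9 kcal/mol plus 0.6 kcal/mol makes 6.5 kcal/mol; computed: 6.5 kcal/mol; the gap, 0.0 kcal/mol, lies inside the margin.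

How often such an estimate holds was counted on some computed cases of the class; for further cases it may hold less often.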